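Note to self, start with what sits on the reacting atoms as drawn: `O=[C:7]=[CH2:5].CC(C)(C(F)(F)F)[C:8]#[CH:2]>>CC(C)(C(F)(F)F)[C:8]1=[CH:2][CH2:5][C:7]1=O`. The step drawn here, read from left to right, is a [2+2] cycloaddition of a ketene with an alkyne to a cyclobutenone.

On the ketene side, `[CH2:5]=[C:7]=O` carries no substituent at all. C5 is a methylene end with its two hydrogens. C7 is the central carbon: it has no hydrogen, and it is double-bonded to C5 on one side and to the oxygen on the other. On the alkyne side, `[CH:2]#[C:8]C(C)(C)C(F)(F)F` is a terminal alkyne. C2 carries one hydrogen, and C8 carries the whole substituent. The atom attached to C8 is a quaternary carbon bearing two methyl groups and a trifluoromethyl group, so it has no hydrogen of its own. Neither methyl group nor the trifluoromethyl group sits directly on a reacting atom; they are all one atom out from C8.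

Keep the pairing straight, since each end of the ketene goes to a specific alkyne carbon. Two bonds form. C5-C2 is a new bond between the methylene end and the terminal alkyne carbon. C7-C8 is a new bond between the central ketene carbon and the substituted alkyne carbon. C5-C7 drops to a single bond, and C8-C2 drops to a double bond. Nothing leaves; every atom of both molecules stays in the product.

New in the product is a four-membered ring with a ketone at C7 and a ring double bond between C8 and C2, where C8 still holds the quaternary carbon and C2 its hydrogen.

Geometries from B3LYP-D3(BJ)/def2-SVP; on them electronic energies in the gas phase, barriers from the separated molecules. -1.4 kcal/mol: by so much this step's barrier moves from M06-2X/def2-TZVP, 31.3 kcal/mol, to ωB97M-V/def2-TZVP, 29.9 kcal/mol. In its class, 51 steps computed alike, the same change comes to -0.8 kcal/mol in the median and to between -1.4 kcal/mol and +0.3 kcal/mol in eight of ten: this step lies at the lower edge of that span. The barrier at M06-2X/def2-TZVP with the class's median added came within 1.1 kcal/mol of the barrier at ωB97M-V/def2-TZVP in eight of ten or more of these steps: allow for as much on a next step of the class. This step's own sum, 30.5 kcal/mol, misses its barrier at ωB97M-V/def2-TZVP by 0.6 kcal/mol: within the allowance; taken as it is, the barrier at M06-2X/def2-TZVP misses that at ωB97M-V/def2-TZVP by 1.4 kcal/mol; this step is one of the 51 steps counted.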